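In `C[CH:7]=[CH2:4].N=[C:3]=[O:1]>>[H]/N=[C:3]1\[O:1][CH:7](C)[CH2:4]1`, propene and isocyanic acid are the two molecules: a methyl group sits on C7, next to the methylene end C4, and C3 lies between O1 and a nitrogen that carries the one hydrogen of that molecule. The steps of one class all share one pattern of changing bonds between the same elements; in this step a carbon-carbon bond forms, a carbon-oxygen bond forms, a carbon-carbon double bond becomes a single bond and a carbon-oxygen double bond becomes a single bond; the members are steps that start from two molecules, taken from a public data set and computed anew. The class takes in which changing bonds share an atom and leaves out all else in a structure; in size the members go up to 10 non-hydrogen atoms. The double bond of propene joins C7 and C4, and C7 carries one hydrogen beside its methyl group while C4 carries two. C3 carries no hydrogen and is doubly bonded on both sides, to O1 and to the nitrogen. The alkene adds across the carbon-oxygen double bond of the partner. C4 and C3 are joined by the new bond C4-C3. O1 and C7 are joined by the new bond C7-O1, which puts the oxygen on the carbon that bears the methyl group. C7-C4 drops to a single bond, and C3-O1 drops to a single bond. New in the product is a four-membered ring of one oxygen and three carbons. C7 now bears O1, C4 is a ring methylene, and C3 has ring bonds to O1 and C4 beside its double bond to the imine nitrogen. Both barriers are electronic energies in the gas phase, counted from the separated molecules, on geometries from B3LYP-D3(BJ)/def2-SVP. The barrier of this step: 48.9 kcal/mol at B3LYP-D3(BJ)/def2-SVP; 50.9 kcal/mol at ωB97M-V/def2-TZVP; the move, +2.0 kcal/mol. Of its class 193 steps are computed alike: for them that move has a median of +1.0 kcal/mol, and eight of ten lie between -0.5 kcal/mol and +3.1 kcal/mol: this step lies inside that span. A median move of +1.0 kcal/mol is less than the scatter around it: the allowance counts for more than the median; take the barrier at B3LYP-D3(BJ)/def2-SVP of a next step computed alike and add the median of its class; the barrier at ωB97M-V/def2-TZVP should lie within 2.1 kcal/mol of that: of the steps counted, eight of ten or more bear that out. Taken as it is, this step's barrier at B3LYP-D3(BJ)/def2-SVP misses the one at ωB97M-V/def2-TZVP by 2.0 kcal/mol; the class's median added gives a sum of 49.9 kcal/mol, 1.0 kcal/mol away: within the allowance. This step is itself among the 193 steps counted.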